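`CC(=O)OC[N+:1]([BH-:3](C)C)=[CH2:7]>>CC(=O)OC[N:1]([B:3](C)C)[CH3:7]`

`C[BH-:3](C)[N+:1](Cc1ccccc1)=[CH2:7]>>C[B:3](C)[N:1](Cc1ccccc1)[CH3:7]`

The two reactions shown share their class: either one, taken from left to right as drawn, is a hydride shift from boron to carbon in the Lewis adduct of a borane and an imine.

Common to both reactions are the four named atoms N1, B3, C7 and H3, and the way their bonds differ between the two sides. On the left-hand side of each, N1 bears a formal positive charge and a double bond to the terminal methylene carbon C7, and it is singly bonded to B3. B3 bears a formal negative charge, two methyl groups and the hydrogen H3. On the right-hand side both formal charges are gone: B3 is a three-coordinate boron, and C7 is the carbon of a methyl group on N1. The bond H3-C7 forms, B3-H3 is lost, and C7-N1 drops to a single bond. The one group that is changed stands on N1 on both sides, and so directly on an atom whose bonds change. In the acetoxymethyl member it is a methylene carbon bearing the oxygen of an acetate ester; in the benzyl member it is a methylene carbon bearing a phenyl ring. That oxygen and that ring stand further off, two bonds from N1.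

Reaction energies are ranked with their signs, the more negative being the lower, and not ranked at 1.0 kcal/mol or less apart; a reaction energy is, for both members, the difference between the reactant and the product, each at its lowest located minimum, left-hand side subtracted from right-hand side; neither the kind of energy nor the level changes: each number is an electronic reaction energy at B3LYP-D3(BJ)/def2-SVP; the same structures, those optimised in the gas phase, are used in both media.

The acetoxymethyl member's reaction energy in the gas phase amounts to -39.8 kcal/mol, the benzyl member's to -36.1 kcal/mol: the acetoxymethyl member is lower in reaction energy by 3.7 kcal/mol.

In a conductor-like polarizable continuum model of acetonitrile the reaction energy of the acetoxymethyl member is -34.7 kcal/mol and that of the benzyl member -31.5 kcal/mol; the two differ by 3.2 kcal/mol, with the acetoxymethyl member the lower.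

On paper, the benzyl member's reaction forwards and the acetoxymethyl member's backwards add up to an exchange, whose energy is the benzyl member's reaction energy less the acetoxymethyl member's.

On going from the gas phase to the conductor-like model of acetonitrile the reaction energy of the acetoxymethyl member shifts by +5.1 kcal/mol, the one of the benzyl member by +4.6 kcal/mol; the difference reads +3.7 kcal/mol in the gas phase and +3.2 kcal/mol in the conductor-like model of acetonitrile and so changes by 0.5 kcal/mol.

For 115 pairs from 80 reactions of the class, the median shift of a reaction energy is 5.5 kcal/mol in size, the median change of a difference 0.6 kcal/mol; eight in ten differences change by 1.0 kcal/mol or less; ranking is possible in the gas phase for 79 pairs: in the conductor-like model of acetonitrile the ranking comes out the same in 69, opposite in none, too close to call in 10; that count includes this pair.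

If the pair is a new one of this class, the difference in the conductor-like model of acetonitrile can be put equal to the one in the gas phase, a rule that is off by 1.0 kcal/mol or less eight times out of ten; in 69 of the 79 ranked pairs the lower member stays the same; the 0.6 kcal/mol of a difference compares with 5.5 kcal/mol for a reaction energy on its own: at least double; the accuracy of the continuum model is not what these counts test.

The rule, applied to this pair, misses by 0.5 kcal/mol, within the 1.0 kcal/mol allowed; the ranking is the same both times: the acetoxymethyl member lies lower in the gas phase and in the conductor-like model of acetonitrile.

How often such an estimate holds was counted on some computed cases of the class; for further cases it may hold less often.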